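Bonds to make and break, straight from the labels: `[CH3:4][OH:8].CC(C)(c1cccc(F)c1)[CH:2]=[O:3]>>[CH2:4]=[O:8].CC(C)(c1cccc(F)c1)[CH2:2][OH:3]`. As drawn, from left to right, this step is an uncatalysed transfer of two hydrogens from an alcohol to a carbonyl group. H4-C2 and H8-O3 form; H4-C4 and O8-H8 break. On the left stands methanol, `[CH3:4][OH:8]`, which gives up two hydrogens: H4 passes from carbon C4 to carbon C2, and H8 passes from oxygen O8 to oxygen O3. C4 bears three hydrogens, H4 among them, and O8 bears H8 alone. C4-O8 rises to a double bond, and the product on that side is formaldehyde, `[CH2:4]=[O:8]`. The partner is the aldehyde `CC(C)([CH:2]=[O:3])c1cccc(F)c1`. C2 is its carbonyl carbon: it bears one hydrogen, is double-bonded to O3, and has as its third neighbour a carbon bearing two methyl groups and a phenyl ring, with fluorine meta to the point of attachment. C2-O3 drops to a single bond. C2 ends up with two hydrogens, the former H4 one of them, and O3 ends up as a hydroxyl oxygen carrying the former H8, in the alcohol `CC(C)(CO)c1cccc(F)c1`. All barriers rest on electronic energies from B3LYP-D3(BJ)/def2-SVP; a barrier is counted from the separated molecules; a solvent model enters by single points alone, on the geometries optimised in the gas phase. The barrier of this step is 21.6 kcal/mol in the gas phase, 23.7 kcal/mol in a conductor-like polarizable continuum model of acetonitrile, and the shift is +2.1 kcal/mol. Across the 249 steps counted in this class, the median of the shifts is +2.4 kcal/mol, and +1.7 kcal/mol to +3.0 kcal/mol is the span of eight in ten; this step belongs to those counted and lies within that span. With a further step of the class in view, the class's rule gives that step's barrier in the conductor-like model of acetonitrile as the one in the gas phase plus 2.4 kcal/mol, in most cases within 0.7 kcal/mol (so far does the span reach from its median); the margin takes up the spread of the shift: how near a continuum model comes to a real solvent is another matter. For the step at hand, 21.6 kcal/mol plus 2.4 kcal/mol gives 24.0 kcal/mol; the calculation in the conductor-like model of acetonitrile gives 23.7 kcal/mol, and that leaves 0.3 kcal/mol, inside the margin; the barrier in the gas phase, left as it is, lies 2.1 kcal/mol from the value computed in the conductor-like model of acetonitrile.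

How often such an estimate holds was counted on some computed cases of the class; for further cases it may hold less often.

On the same geometries the more reliable ωB97M-V/def2-TZVP gives this step a gas-phase barrier of 30.6 kcal/mol.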